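A: Start with the groups around the reacting atoms in `C/[N:2]=[C:8](\c1ccccc1Cl)[O:3][c:1]1ccccc1>>C[N:2]([C:8](c1ccccc1Cl)=[O:3])[c:1]1ccccc1`. On the left, N2 carries a methyl group and a double bond to C8, and C8 carries the chlorophenyl ring, with its chlorine on the ring carbon next to the point of attachment.

B: And the third substituent on C8?

A: That is O3, a single-bonded oxygen, and O3 in turn is bonded to C1, a carbon of an unsubstituted phenyl ring. The left side therefore has the phenyl ring on oxygen, and nitrogen holds the methyl group and C8.

B: What is different on the right?

A: The phenyl ring stands on nitrogen. N2 bears the methyl group, C1 and C8, and has no double bond. O3 is bonded to C8 alone, as a carbonyl oxygen, and the chlorophenyl ring remains on C8.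

B: Which bonds do the drawn structures require to change, then?

A: C1-N2 forms and C1-O3 breaks. O3-C8 rises to a double bond, and C8-N2 drops to a single bond.

B: Does C8 change its neighbours?

A: C8 has the same three neighbours on both sides: N2, O3 and a carbon of the chlorophenyl ring. Its double bond has changed partner, whereas C1 trades O3 for N2.

B: Does any atom enter or leave?

A: None does. Reactant and product hold the same atoms, and the step moves the phenyl ring from oxygen to nitrogen. The methyl group stays on N2, and the chlorine stays on its ring.

B: What does the saddle point between these two structures cost?

A: No structure was relaxed in a solvent: each number there rests on single points at the gas-phase geometries and is set against the gas phase; energies are electronic, at B3LYP-D3(BJ)/def2-SVP, the barrier counted from the minimum at the reactant end of the path; 0.5 kcal/mol or less counts as about the same. For the passage of C1 from O3 to N2, the calculation finds a barrier of 40.9 kcal/mol in the gas phase.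

B: Acetonitrile lowers the barrier by 1.0 kcal/mol in the conductor-like model and lowers it by 1.5 kcal/mol in SMD.

A: Toluene lowers the barrier by 0.6 kcal/mol in the conductor-like model and lowers it by 1.3 kcal/mol in SMD.

B: Acetonitrile and toluene leave the barrier about where the other does, 0.4 kcal/mol apart, both in the conductor-like model.

A: The charges are IAO charges.

B: The labelled atoms are C1, the phenyl ring carbon, N2, the nitrogen bearing the methyl group, O3, the oxygen, and C8, the carbon bearing the chlorophenyl ring; at them C1-N2 forms, C1-O3 breaks, O3-C8 rises to a double bond and C8-N2 drops to a single bond.

A: The labelled atoms bear about as much charge, whatever its sign, at the transition state as at the reactant end of the path. In every 100 steps computed alike whose labelled atoms bear about as much charge, signs aside, at the transition state, acetonitrile in the conductor-like model lowers the barrier in 46, raises it in 18 and leaves it about the same in 36: this step belongs to the 46 with the lower barrier; in SMD acetonitrile lowers this step's barrier.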